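Let us begin with what is drawn on the board. One molecule is `c1ccc([C:1]#[N+:9][S-:5])cc1`: C1 carries a phenyl group and is triply bonded to N9, which bears the formal positive charge, and N9 is bonded to S5, which bears the formal negative charge and nothing else. The other molecule is `Fc1ccccc1[C:2]#[CH:4]`: a terminal alkyne in which C2 carries a phenyl ring with a fluorine beside the point of attachment, while C4 carries only hydrogen. The reacting ends are C1 and S5 on one side, C2 and C4 on the other, and two pairings are open to us.

We write the substituted carbon at carbon path as `c1ccc([C:1]#[N+:9][S-:5])cc1.Fc1ccccc1[C:2]#[CH:4]>>Fc1ccccc1-[c:2]1[c:1](-c2ccccc2)[n:9][s:5][cH:4]1`. Here C1-C2 forms and S5-C4 forms. We write the substituted carbon at sulfur path as `c1ccc([C:1]#[N+:9][S-:5])cc1.Fc1ccccc1[C:2]#[CH:4]>>Fc1ccccc1-[c:2]1[s:5][n:9][c:1](-c2ccccc2)[cH:4]1`. Here C1-C4 forms and S5-C2 forms. Both drawn rings hold S5, N9, C1, C2 and C4, with S5 bonded to N9 in each. What differs is where the fluorinated ring sits: beside the phenyl-bearing carbon in one product, beside S5 in the other.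

We have a blind forecast to weigh here. The forecaster reasoned that two arguments would point the same way. The forecaster argued that pairing C1 with C2 would force two aryl rings close together across a short forming bond. It expected the fluorine to add to that trouble. The forecaster reasoned that the bare S5 would tolerate the substituted alkyne carbon far better. The forecaster thought that S5 would be the soft terminus with the largest orbital weight. It thought, probably mistakenly, that C2 would hold the weight of the acceptor orbital through its aryl ring; in such an alkyne the larger coefficient usually lies on the terminal carbon, C4. From that premise, the forecaster reasoned that matching S5 with C2 would align the large coefficients and let the ring delocalize the developing charge. The forecaster expected that the substituted carbon at sulfur path would have the lower barrier, and it guessed a size for the gap.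

Unless something else is named, barriers are counted from the separated molecules and given in electronic energy, in the gas phase, at ωB97M-V/def2-TZVP//B3LYP-D3(BJ)/def2-SVP. The blind forecast that the substituted carbon at sulfur path would have the lower barrier does not hold: the barrier in electronic energy above the separated molecules at ωB97M-V/def2-TZVP//B3LYP-D3(BJ)/def2-SVP in the gas phase on the substituted carbon at sulfur path, 11.6 kcal/mol, is higher than that on the substituted carbon at carbon path, 8.2 kcal/mol. On the size of the separation, the blind forecast of 2.5 kcal/mol for the gap by which the substituted carbon at sulfur path would lie below the other, both barriers taken in electronic energy above the separated molecules at ωB97M-V/def2-TZVP//B3LYP-D3(BJ)/def2-SVP in the gas phase, came out 5.9 kcal/mol too large.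

Now we look at the transition states. The bond orders are of Wiberg's kind, in the IAO basis, at B3LYP-D3(BJ)/def2-SVP. How far have the forming bonds come on each path? For the pairing of C1 with C2, C1-C2 stands at 17% of its change in bond order at the transition state of the substituted carbon at carbon path, and S5-C4 stands at 26% of its change in bond order. Turning to the other pairing, C1-C4 stands at 21% of its change in bond order at the transition state of the substituted carbon at sulfur path, and S5-C2 stands at 14% of its change in bond order. The transition state is early in both paths. Setting the two saddle points side by side, the two paths are about the same in the mean share of their change in bond order that the two forming bonds have made and the synchronicity, all at the transition state.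

How do the two products compare? Here we have two isomers, and the reaction energy in electronic energy between the separate, relaxed molecules of the two sides at ωB97M-V/def2-TZVP//B3LYP-D3(BJ)/def2-SVP in the gas phase on the substituted carbon at sulfur path, -86.4 kcal/mol, and that on the substituted carbon at carbon path, -85.6 kcal/mol, are about the same.

Back at the two barriers, the substituted carbon at carbon path is favoured over the substituted carbon at sulfur path, of the paths computed. The barrier in electronic energy above the separated molecules at ωB97M-V/def2-TZVP//B3LYP-D3(BJ)/def2-SVP in the gas phase of the substituted carbon at carbon path lies 3.4 kcal/mol below that of the substituted carbon at sulfur path.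

Finally we look at the functional used for the geometries, where the barrier in electronic energy above the separated molecules at B3LYP-D3(BJ)/def2-SVP in the gas phase on the substituted carbon at sulfur path, 6.6 kcal/mol, is higher than that on the substituted carbon at carbon path, 4.4 kcal/mol.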